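Take the reaction `C[C@@H:2]1[O:8][CH:9]=[C:4]1OC(F)(F)F>>C/[CH:2]=[C:4](\OC(F)(F)F)[CH:9]=[O:8]` and ask which bonds have to be made and broken among O8, C2, C4 and C9. The step drawn here, read from left to right, is a four-electron ring opening of a 2H-oxete.

What is the reactant? Read the ring off the labelled structure: C2 is joined to O8, O8 to C9, C9 to C4, and C4 back to C2, so you are looking at a four-membered ring with one oxygen in it. The ring's double bond lies between C9 and C4. What does each ring atom carry? C2 is the saturated carbon: it bears a methyl group and one hydrogen, and it is a stereocentre as drawn. O8 has nothing beyond its two ring bonds. C9 bears one hydrogen. C4 bears the trifluoromethoxy group, attached through that group's own oxygen, which stays outside the ring.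

Now go round the ring and mark the changes. O8-C2 breaks. It is the one bond that is cut, and no two atoms that stand apart in the reactant become bonded. O8-C9 rises to a double bond. C2-C4 rises to a double bond. C9-C4 drops to a single bond.

What is new in the product, `C/[CH:2]=[C:4](/[CH:9]=[O:8])OC(F)(F)F`? You now have an open chain. C9 is an aldehyde carbon, and C4 carries that aldehyde group and the trifluoromethoxy group on its new double bond. C2 is no longer a stereocentre, and its methyl group is drawn cis to the trifluoromethoxy group.

Electronic energies in the gas phase, barriers from the reactant at its lowest located minimum; both levels on geometries from B3LYP-D3(BJ)/def2-SVP. From M06-2X/def2-TZVP to ωB97M-V/def2-TZVP this step's barrier goes from 28.7 kcal/mol to 25.8 kcal/mol: by -2.9 kcal/mol. For that change the class's median is -2.7 kcal/mol over 206 steps computed alike; eight of ten lie between -3.1 kcal/mol and -2.3 kcal/mol; this step lies inside that span. Add the class's median to a barrier at M06-2X/def2-TZVP: in eight of ten or more of these steps the sum lay within 0.4 kcal/mol of the barrier at ωB97M-V/def2-TZVP; on a next step of the class allow for as much. This step's own sum, 26.0 kcal/mol, misses its barrier at ωB97M-V/def2-TZVP by 0.2 kcal/mol: within the allowance.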